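Let us start with what is drawn on the board. The reactant `[H]/N=[C:3]1\C[CH2:5][C:7]1=O` is a four-membered carbon ring. C3 carries the exocyclic imine nitrogen, C7 next to it carries the carbonyl oxygen, and C5 on the other side of C7 is a methylene carbon bearing H5. A second methylene closes the ring between C5 and C3. The product `[H]/N=[CH:3]\C[CH:5]=[C:7]=O` is an open chain: C3 has become an aldimine carbon that bears the former H5, and C5 and C7 sit in a ketene unit.

Which bonds must change? The ring bond C7-C3 breaks. C5-H5 breaks as well, and C3-H5 forms. C5-C7 rises to a double bond. The reacting atoms H5, C5, C7 and C3 make a ring of four atoms at the transition state.

What would one say from the structures alone? The forecaster reasoned that a hydrogen shift through so tight a cycle, coupled to the cleavage of a carbon-carbon bond, should be costly. It reasoned that the opening of the small ring and the two unsaturated groups would give something back, so the barrier should still be high but eased somewhat. The forecaster thought the ring bond between the imine carbon and the carbonyl carbon was the weak link and expected it to stretch before the hydrogen starts to leave its saturated carbon. The hydrogen would have a cramped route to travel, and its transfer was expected to finish late. The forecaster judged the gains and costs to offset each other and expected a central transition state. From ring opening running ahead of hydrogen transfer it inferred that the path should show two distinguishable phases through one saddle.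

Now we walk the computed path, and we need two conventions on the board. For energies: unless something else is named, an energy here is an electronic energy at B3LYP-D3(BJ)/def2-SVP in the gas phase, and a barrier is counted from the minimum at the reactant end of the path. For the bonds: by bond order is meant the Wiberg bond order in the IAO basis, by charge the IAO charge.

We look at the start of the stretch, with an eye on where H5 stands relative to C5 and C3 and on the ring bond: at 1% of the stretch of the path in which the bonds change the electronic energy at B3LYP-D3(BJ)/def2-SVP in the gas phase is 14.4 kcal/mol above the minimum at the reactant end of the path, with C3-H5 at 2.36 Å (bond order 0.00), C5-H5 at 1.12 Å (0.88), C7-C3 at 1.66 Å (0.84).

Next we go to the top of the profile and ask the same of the same three contacts. There, at 42% of that stretch the energy is 76.8 kcal/mol, with C3-H5 at 1.60 Å (bond order 0.18), C5-H5 at 1.69 Å (0.24), C7-C3 at 1.78 Å (0.55).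

The height of that top is what the walk was after: the path's own level yields a 76.8 kcal/mol barrier in electronic energy above the minimum at the reactant end of the path at B3LYP-D3(BJ)/def2-SVP in the gas phase. A single-point energy on the same geometries returns a 78.6 kcal/mol barrier in electronic energy above the minimum at the reactant end of the path at ωB97M-V/def2-TZVP//B3LYP-D3(BJ)/def2-SVP in the gas phase. As to the height, the blind forecast of 63.0 kcal/mol for the barrier in electronic energy above the minimum at the reactant end of the path at B3LYP-D3(BJ)/def2-SVP in the gas phase was 13.8 kcal/mol too low.

Where does that saddle lie among the bond changes? The blind forecast that the transition state would be central holds: judged by how far the bond changes have come, the transition state is central.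

What about the two bonds to H5? In the calculation, along the path C3-H5 lags behind C5-H5.

Turning to the ring bond and the departing hydrogen: the blind forecast that C7-C3 would change before C5-H5 along the path has the numbers leaning against it: at the saddle they put C5-H5 ahead, though not by enough on every measure for a firm call.

That leaves the overall form of the path. The forecast that the path would run in two stages does not hold: along the path the bonds change in one stage.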